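What does "the barrier" mean for this ring as it loses sulfur dioxide, and how high is it?

Let us begin with the drawing, before any number: `COc1cccc([C@H:9]2[CH:1]=[CH:6][CH2:4][S@:3](=O)[O:5]2)c1>>COc1cccc(/[CH:9]=[CH:1]\[CH:6]=[CH2:4])c1.O=[S:3]=[O:5]`. C9 carries the aryl ring with its meta methoxy group, and C9 is bonded to O5. C4 is a methylene end bonded to S3, and S3 bears O5 and a second oxygen. C1 and C6 share the double bond of the ring, which counts six atoms as drawn. C4-S3 and C9-O5 break. C4-C6 and C1-C9 rise to double bonds, while C6-C1 drops to a single bond. O5-S3 rises to a double bond.

As drawn, from left to right, this step is a retro-hetero-Diels-Alder loss of sulfur dioxide from a sultine to a diene.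

From the structures alone, what should it cost? The forecaster reasoned that the aryl ring should ease the breaking of the benzylic bond to O5. It reasoned that the bond to sulfur should be weak and that sulfur dioxide should be a very stable departing fragment. The forecaster judged that the step should be slightly uphill, because the bonds made in the reverse addition would be weak and the product diene would be conjugated with the arene. The forecaster reasoned that the barrier should equal that of the reverse addition plus this reaction energy.

Now we need a convention. For what follows, energies are given in electronic energy at ωB97M-V/def2-TZVP//B3LYP-D3(BJ)/def2-SVP in the gas phase, unless something else is named, and a barrier is counted from the reactant at its lowest located minimum. This step's numbers are for its endo transition state.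

The calculation finds a 25.6 kcal/mol barrier in electronic energy above the reactant at its lowest located minimum at ωB97M-V/def2-TZVP//B3LYP-D3(BJ)/def2-SVP in the gas phase. The blind forecast of 22.0 kcal/mol for the barrier in electronic energy above the reactant at its lowest located minimum at ωB97M-V/def2-TZVP//B3LYP-D3(BJ)/def2-SVP in the gas phase was 3.6 kcal/mol too low.

That is one kind of energy among several, so let us walk through them. Including zero-point energy, the step has a 24.0 kcal/mol barrier in electronic energy with zero-point energy above the reactant at its lowest located minimum at ωB97M-V/def2-TZVP//B3LYP-D3(BJ)/def2-SVP in the gas phase. Enthalpy comes next, with a 24.1 kcal/mol barrier in enthalpy above the reactant at its lowest located minimum at ωB97M-V/def2-TZVP//B3LYP-D3(BJ)/def2-SVP in the gas phase.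

The free energy of activation is the difference in free energy between the saddle point and the reactant, the quantity that enters a rate expression at a given temperature.

The harmonic treatment yields a 24.4 kcal/mol barrier in free energy (harmonic, 1 atm) above the reactant at its lowest located minimum at ωB97M-V/def2-TZVP//B3LYP-D3(BJ)/def2-SVP in the gas phase. Changing the standard state gives a 24.4 kcal/mol barrier in free energy (harmonic, 1 M) above the reactant at its lowest located minimum at ωB97M-V/def2-TZVP//B3LYP-D3(BJ)/def2-SVP in the gas phase. Treating the low modes after Grimme brings a 24.0 kcal/mol barrier in free energy (low modes after Grimme, 1 atm) above the reactant at its lowest located minimum at ωB97M-V/def2-TZVP//B3LYP-D3(BJ)/def2-SVP in the gas phase. With the standard state changed once again, we arrive at a 24.0 kcal/mol barrier in free energy (low modes after Grimme, 1 M) above the reactant at its lowest located minimum at ωB97M-V/def2-TZVP//B3LYP-D3(BJ)/def2-SVP in the gas phase.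

The starting point of the count is a choice as well. A second zero is available, and there the step shows a 25.4 kcal/mol barrier in electronic energy above the minimum at the reactant end of the path at ωB97M-V/def2-TZVP//B3LYP-D3(BJ)/def2-SVP in the gas phase.

Finally, where does the step lead? The path ends with a reaction energy in electronic energy between the minima at the two ends of the path at ωB97M-V/def2-TZVP//B3LYP-D3(BJ)/def2-SVP in the gas phase that comes to 6.2 kcal/mol. Another level gives a reaction energy in electronic energy between the minima at the two ends of the path at B3LYP-D3(BJ)/def2-SVP in the gas phase that comes to 7.4 kcal/mol. The separated products show a reaction energy in electronic energy between the separate, relaxed molecules of the two sides at ωB97M-V/def2-TZVP//B3LYP-D3(BJ)/def2-SVP in the gas phase that comes to 8.7 kcal/mol. The blind forecast of 6.0 kcal/mol for the reaction energy in electronic energy between the separate, relaxed molecules of the two sides at ωB97M-V/def2-TZVP//B3LYP-D3(BJ)/def2-SVP in the gas phase was 2.7 kcal/mol too low.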